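`[CH2:8]=[N+:7]=[N-:3].FC(F)[C:2]#[CH:6]>>FC(F)[C:2]1=[CH:6][CH2:8][N:7]=[N:3]1`

`[CH2:8]=[N+:7]=[N-:3].c1coc([C:2]#[CH:6])n1>>c1coc([C:2]2=[CH:6][CH2:8][N:7]=[N:3]2)n1`

Read from left to right, both reactions drawn here are of one class: each is a 1,3-dipolar cycloaddition of a diazo compound to an alkyne.

The one thing that changes between the two drawings is the group on C2. The difluoromethyl member carries a carbon with two fluorines and one hydrogen there. The oxazol-2-yl member carries an oxazole, a five-membered ring of three carbons, one oxygen and one nitrogen, attached through the carbon between its oxygen and its nitrogen. The other molecule, the same in both members, is diazomethane: a methylene carbon, C8, bonded to the central nitrogen N7, which is bonded to the end nitrogen N3. The alkyne in each member is a terminal one, with a hydrogen on C6 and the group on C2. In both reactions two new bonds form, C8-C6 and N3-C2, and no bond breaks outright. C8-N7 drops to a single bond, and C6-C2, a triple bond in the alkyne, is a double bond in the product. The changed group sits directly on a reacting atom, C2, which takes on the new bond to N3. Each product is a five-membered ring of C2, C6, C8, N7 and N3, with double bonds C2-C6 and N7-N3, a methylene at C8, and the group on C2.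

Each structure is the one optimised at B3LYP-D3(BJ)/def2-SVP, whatever the level of its energy; every barrier below is an electronic energy in the gas phase; two barriers that lie 1.0 kcal/mol or less apart count as too close to call; both members' barriers are counted from the separated molecules.

The difluoromethyl member comes to a barrier of 13.7 kcal/mol at M06-2X/def2-TZVP, the oxazol-2-yl member to one of 15.1 kcal/mol; the gap is 1.4 kcal/mol, and the lower barrier is the difluoromethyl member's.

At ωB97M-V/def2-TZVP, the difluoromethyl member has a barrier of 12.8 kcal/mol and the oxazol-2-yl member one of 14.3 kcal/mol; the gap is 1.5 kcal/mol, and the lower barrier is the difluoromethyl member's.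

The barriers move by -0.9 kcal/mol for the difluoromethyl member and by -0.8 kcal/mol for the oxazol-2-yl member between M06-2X/def2-TZVP and ωB97M-V/def2-TZVP; with its sign, as the oxazol-2-yl member's barrier less the difluoromethyl member's, the gap reads +1.4 kcal/mol and then +1.5 kcal/mol: a move of 0.1 kcal/mol.

Over 329 counted pairs, made of 315 reactions of this class, a barrier's move has a median size of 1.7 kcal/mol, a gap's move one of 0.2 kcal/mol, and eight of ten gaps move by no more than 0.5 kcal/mol; of the 252 pairs whose gap is called at M06-2X/def2-TZVP, the order is kept at ωB97M-V/def2-TZVP by 239, turned round by none and too close to call for 13; this pair is one of those counted.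

Where a further pair of the class comes in, the gap at ωB97M-V/def2-TZVP is estimated as the gap at M06-2X/def2-TZVP, plus or minus 0.5 kcal/mol in eight cases of ten; a single barrier is another matter: its median move, 1.7 kcal/mol, is at least twice the gap's, 0.2 kcal/mol; these numbers leave aside how near either level comes to the truth.

With 0.1 kcal/mol, the move of this pair's gap lies within the 0.5 kcal/mol that eight of ten keep; the order of the two holds, with the difluoromethyl member the lower at M06-2X/def2-TZVP as at ωB97M-V/def2-TZVP.

How often such an estimate holds was counted on some computed cases of the class; for further cases it may hold less often.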